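Which groups sit at the reacting atoms? The step as drawn is `CO/[CH:4]=[CH:10]/C#N.C[C:3](=[O:9])[O:1][OH:2]>>CO[C@H:4]1[C@H:10](C#N)[O:2]1.C[C:3]([OH:9])=[O:1]`.

The step drawn here, read from left to right, is an epoxidation of an alkene by a peracid (the Prilezhaev reaction).

What does the alkene bring? In `CO/[CH:4]=[CH:10]/C#N`, C4 and C10 are the two carbons of the double bond. C4 bears a methoxy group and C10 bears a cyano group.

What does the peracid bring? In `C[C:3](=[O:9])[O:1][OH:2]`, a methyl group sits on the carbonyl carbon C3, and O9 is the carbonyl oxygen. O2 is the outer oxygen of the peroxy group, bonded to O1 and to H2.

What stands on the product side? The first molecule, `CO[C@@H:4]1[O:2][C@H:10]1C#N`, is an epoxide: a three-membered ring closed by C4, C10 and O2, with C4 and C10 drawn as stereocentres. The second, `C[C:3](=[O:1])[OH:9]`, is acetic acid, in which the former H2 sits on O9 and O1 is the carbonyl oxygen.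

Which bonds are new and which are gone? Three bonds form: C4-O2, C10-O2 and H2-O9. Two bonds break: O2-H2 and O2-O1.

Which drawn bonds stay in place with another order? C4-C10 drops to a single bond. O1-C3 rises to a double bond. C3-O9 drops to a single bond.

Each reaction energy is the difference between the separate, relaxed molecules of the two sides: what the product side has, less what the reactant side has; throughout this class two molecules become two others; energies, geometries and harmonic frequencies alike come from B3LYP-D3(BJ)/def2-SVP, gas phase; each species counts as an ideal gas at 1 atm, 298.15 K. This step has an electronic reaction energy of -40.1 kcal/mol; in free energy it stands at -39.6 kcal/mol: a correction of +0.5 kcal/mol. By itself the entropy term is +0.1 kcal/mol: no molecule is gained or lost, so little free motion is traded for vibration or back; the remaining +0.4 kcal/mol of the correction comes from zero-point energy and thermal enthalpy. For the 2,071 computed steps of whatever class in which two molecules become two others, the largest with 23 non-hydrogen atoms, the corrections have their median at +1.9 kcal/mol; +0.1 kcal/mol to +3.7 kcal/mol holds four in five; without a class to go by, the estimate is the electronic reaction energy plus 1.9 kcal/mol, give or take 1.8 kcal/mol. A step run backwards has the opposite correction, though, so that estimate holds only for steps like those counted. +1.9 kcal/mol is the median correction of 503 counted steps of this one class; four in five of them lie from +1.4 kcal/mol to +2.4 kcal/mol; this step's own correction lies under that range. The class's rule gives a further step's reaction energy in free energy as its electronic reaction energy plus 1.9 kcal/mol, give or take 0.5 kcal/mol, that range's farthest reach from its median; the two margins come from how far the corrections scatter; the error of the level itself is in neither. On this step the coarser rule gives -38.2 kcal/mol against -39.6 kcal/mol computed: 1.4 kcal/mol apart, inside the coarser rule's margin of 1.8 kcal/mol. With the class's median instead, -40.1 kcal/mol plus 1.9 kcal/mol makes -38.2 kcal/mol, 1.4 kcal/mol away from the computed -39.6 kcal/mol, outside the class's margin of 0.5 kcal/mol; of the two rules neither lands nearer.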